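Fluorine on one partner and a tert-butyl group on the other are the groups that stand at or beside the reacting atoms in `O=[C:6]=[CH:4]F.CC(C)(C)[CH:3]=[O:9]>>CC(C)(C)[C@@H:3]1[C@H:4](F)[C:6](=O)[O:9]1`. The ketene `O=[C:6]=[CH:4]F` has C4 carrying the fluorine and one hydrogen, joined by a double bond to C6. C6 has two double bonds: one to C4 and one to an oxygen that takes no part in the changes of bonding. The aldehyde `CC(C)(C)[CH:3]=[O:9]` has C3 carrying one hydrogen and the tert-butyl group, whose central carbon is bonded directly to C3 and bears three methyl groups. C3 is joined by a double bond to O9, the carbonyl oxygen, which carries no other group.

The step drawn here, read from left to right, is a [2+2] cycloaddition of a ketene with a carbonyl compound to a beta-lactone.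

Which bonds are new? Two bonds form. C4-C3 forms between the fluorine-bearing carbon of the ketene and the carbon of the aldehyde. C6-O9 forms between the central carbon of the ketene and the oxygen of the aldehyde.

What becomes of the double bonds at these atoms? C4-C6 drops to a single bond, and C3-O9 drops to a single bond. Both links remain in the product, so no bond breaks outright. The carbon-oxygen double bond at C6 stands on both sides of the arrow.

What does the product look like? It is `CC(C)(C)[C@@H:3]1[C@H:4](F)[C:6](=O)[O:9]1`, and its ring has four atoms, running from C3 to C4 to C6 to O9 and back to C3. O9 is now the ring oxygen, and C6 is the carbonyl carbon of the lactone. C3 keeps its hydrogen and its tert-butyl group, and C4 keeps its hydrogen and its fluorine, so these two groups stand on neighbouring ring carbons. Both C3 and C4 are drawn as stereocentres.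

How far have C4-C3 and C6-O9 come at the saddle point of this step, and where does that place the step among its like?

At B3LYP-D3(BJ)/def2-SVP in the gas phase: electronic energies, counted from the complex of the two partners; a bond's progress is the share made of its change in Wiberg bond order between the path's two ends. 17.0 kcal/mol up to the saddle point, -37.9 kcal/mol from end to end of the path. The saddle point has C4-C3 at 2.33 Å (bond order 0.24) and C6-O9 at 1.88 Å (bond order 0.35). At the saddle point the two forming bonds have come 29% of their way on the mean; its class, 342 steps computed alike, has a median of 34%, with eight of ten from 29% to 41%: this step lies at the lower edge of that span, within a point of its end. These steps split at their median reaction energy, -30.7 kcal/mol: the more downhill half has its saddle points at a median of 32%, the other half at 36%: 4 points apart, the more downhill half the less far along, but step by step the tie is weak (a correlation of +0.33 between reaction energy and progress; under +0.50): in this class the two halves do not part clearly; this step is of the more downhill half. Its class beside two others computed alike, in the order of their median reaction energies; each gives that median and the median of how far the bonds have come at the saddle points: 166 steps of the kind a 1,3-dipolar cycloaddition of a nitrile ylide to an alkene: -61.9 kcal/mol, 23%; this step's own class, 342 steps: -30.7 kcal/mol, 34%; 73 steps of the kind a 1,5-shift of an acyl group between the two oxygens of an enol ester of a 1,3-dicarbonyl compound: +0.3 kcal/mol, 50%. In this step's class the bonds have come within 7 points of the class's median in eight of ten or more of the steps: so much to allow for on a next step of the class. At the more reliable ωB97M-V/def2-TZVP the median reaction energy for the 1,3-dipolar cycloaddition of a nitrile ylide to an alkene would be about -70 kcal/mol in place of -61.9 kcal/mol.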